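`CC(C)[C:2]([S:1][CH2:7][CH:3]=[CH2:4])=[CH2:8]`

A: Take the ring in which the bonds change: S1, C2, C8, C4, C3, C7. The starting molecule `CC(C)[C:2]([S:1][CH2:7][CH:3]=[CH2:4])=[CH2:8]` has only a chain of these atoms, open between C8 and C4.
B: Walk me along that chain.
A: S1 is bonded to C2 and to C7. C2 carries the isopropyl group and a double bond to the methylene end C8. On the other arm, C7 is a methylene group joined to C3, and C3 is doubly bonded to the terminal carbon C4.
B: So the two terminal alkene carbons are the loose ends. What has to happen to reach `CC(C)[C:2](=[S:1])[CH2:8][CH2:4][CH:3]=[CH2:7]`?
A: C8-C4 forms and S1-C7 breaks. Around them the drawn bonds change places: C2-S1 rises to a double bond, C7-C3 rises to a double bond, C8-C2 drops to a single bond, C3-C4 drops to a single bond.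
B: One bond made, one broken, and a thiocarbonyl group where the vinyl sulfide was. What shape does the saddle point take?
A: In the optimised transition state the reacting atoms form a ring of six atoms, a chair. Saddle point and minima were optimised at B3LYP-D3(BJ)/def2-SVP in the gas phase.
B: Then the open questions. How high is the barrier at the geometry's own level? What do the other levels give on these same structures?
A: The convention comes before any number: barriers are counted from the reactant at its lowest located minimum; unless something else is named they are given in electronic energy, in the gas phase, at B3LYP-D3(BJ)/def2-SVP.
B: Good. The whole set of barriers, then?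
A: The calculation finds that, keeping the structures of the saddle point and of the minima on both sides as B3LYP-D3(BJ)/def2-SVP gave them, the barrier in electronic energy above the reactant at its lowest located minimum in the gas phase is 18.8 kcal/mol at B3LYP-D3(BJ)/def2-SVP, 20.3 kcal/mol at B3LYP-D3(BJ)/def2-TZVP and 24.2 kcal/mol at M06-2X/def2-TZVP.
B: Now one change at a time, beginning with the basis set alone.
A: In electronic energy in the gas phase, the change from B3LYP-D3(BJ)/def2-SVP to B3LYP-D3(BJ)/def2-TZVP//B3LYP-D3(BJ)/def2-SVP raises the barrier, counted from the reactant at its lowest located minimum, by 1.5 kcal/mol.
B: And with the other functional in that same basis set?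
A: In electronic energy in the gas phase, the change from B3LYP-D3(BJ)/def2-SVP to M06-2X/def2-TZVP//B3LYP-D3(BJ)/def2-SVP raises the barrier, counted from the reactant at its lowest located minimum, by 5.3 kcal/mol.
B: What of the energy between the two sides, starting at the level of the geometry?
A: There the computed result is a reaction energy in electronic energy between the separate, relaxed molecules of the two sides at B3LYP-D3(BJ)/def2-SVP in the gas phase that comes to -6.2 kcal/mol.
B: And the two single-point levels?
A: One of them yields a reaction energy in electronic energy between the separate, relaxed molecules of the two sides at B3LYP-D3(BJ)/def2-TZVP//B3LYP-D3(BJ)/def2-SVP in the gas phase that comes to -3.5 kcal/mol.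
B: And the remaining one?
A: For it we have a reaction energy in electronic energy between the separate, relaxed molecules of the two sides at M06-2X/def2-TZVP//B3LYP-D3(BJ)/def2-SVP in the gas phase that comes to -3.5 kcal/mol.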